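`CC[C:1](CC#N)([CH2:6]C)[S@:7](C)=[O:9]`

Start with the carbon that carries the sulfur. C1 bears four groups: two ethyl groups, a methylene arm that ends in the cyano group, and S7. S7 carries a methyl group and O9. Next door to C1 sits C6, the methylene of one of the ethyl groups, and one of its hydrogens is H6. The step as drawn is `CC[C:1](CC#N)([CH2:6]C)[S@:7](C)=[O:9]>>CC/[C:1](CC#N)=[CH:6]/C.C[S:7][OH:9]`.

As drawn, from left to right, this step is a sulfoxide syn elimination.

Reading across the arrow, H6 leaves C6 and ends up on O9. C1-S7 breaks, C6-C1 rises to a double bond, and S7-O9 drops to a single bond. So one bond forms and two break. The carbon framework stays behind as `C/C=C(/CC)CC#N`, and the sulfur leaves as `CSO`.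

For a chemist planning around this step, the practical matter is what number to carry away for its barrier. The saddle point and the minima on both sides were optimised at B3LYP-D3(BJ)/def2-SVP, and every other level here is a single point on those structures. Here the level is B3LYP-D3(BJ)/def2-SVP in the gas phase, energies are told in electronic energy and a barrier is measured from the reactant at its lowest located minimum, save where something else is named. What does the dispersion term do to the barrier? How far does the barrier differ when the basis set or the functional is swapped? And what happens to the energy between the two sides of the arrow?

Take the shifts one at a time, beginning with the dispersion term: at B3LYP-D3(BJ)/def2-SVP, in electronic energy, the D3(BJ) dispersion term raises the barrier, counted from the reactant at its lowest located minimum, by 1.9 kcal/mol. Now a different basis set: with B3LYP-D3(BJ)/def2-SVP as the reference, B3LYP-D3(BJ)/6-31G(d)//B3LYP-D3(BJ)/def2-SVP gives a barrier, counted from the reactant at its lowest located minimum, that is 3.3 kcal/mol higher, in electronic energy in the gas phase. Next, a different functional: with B3LYP-D3(BJ)/def2-SVP as the reference, M06-2X/6-31G(d)//B3LYP-D3(BJ)/def2-SVP gives a barrier, counted from the reactant at its lowest located minimum, that is 8.8 kcal/mol higher, in electronic energy in the gas phase. One more level remains, with another functional and another basis set: with B3LYP-D3(BJ)/def2-SVP as the reference, ωB97X-D/def2-TZVP//B3LYP-D3(BJ)/def2-SVP gives a barrier, counted from the reactant at its lowest located minimum, that is 11.4 kcal/mol higher, in electronic energy in the gas phase.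

Now for the barriers themselves, in the same order. Level after level on the same structures (the saddle point and the minima on both sides, from B3LYP-D3(BJ)/def2-SVP), the barrier in electronic energy above the reactant at its lowest located minimum in the gas phase reads 21.9 kcal/mol at B3LYP-D3(BJ)/def2-SVP, 20.0 kcal/mol at B3LYP/def2-SVP, 25.2 kcal/mol at B3LYP-D3(BJ)/6-31G(d), 30.7 kcal/mol at M06-2X/6-31G(d) and 33.3 kcal/mol at ωB97X-D/def2-TZVP.

That leaves the two ends of the step, the starting sulfoxide on one side and the two separated products on the other. The calculation starts here with a 10.1 kcal/mol reaction energy in electronic energy between the separate, relaxed molecules of the two sides at B3LYP-D3(BJ)/def2-SVP in the gas phase. Next comes a -1.0 kcal/mol reaction energy in electronic energy between the separate, relaxed molecules of the two sides at B3LYP/def2-SVP//B3LYP-D3(BJ)/def2-SVP in the gas phase. After that stands a 13.4 kcal/mol reaction energy in electronic energy between the separate, relaxed molecules of the two sides at B3LYP-D3(BJ)/6-31G(d)//B3LYP-D3(BJ)/def2-SVP in the gas phase. Then comes a 12.3 kcal/mol reaction energy in electronic energy between the separate, relaxed molecules of the two sides at M06-2X/6-31G(d)//B3LYP-D3(BJ)/def2-SVP in the gas phase. The series closes with a 15.0 kcal/mol reaction energy in electronic energy between the separate, relaxed molecules of the two sides at ωB97X-D/def2-TZVP//B3LYP-D3(BJ)/def2-SVP in the gas phase.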